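A: Read the nitro member as drawn, `C/[N:6]=[CH:3]/[C:8]([N+](=O)[O-])=[CH:9]\[O:7][C:4](C)=O`. N6 carries a methyl group and is double-bonded to C3. O7 carries the acetyl group through C4. C8 stands between C3 and C9 and bears the nitro group.

B: And the other member?

A: `CC[C:8](=[CH:9]/[O:7][C:4](C)=O)/[CH:3]=[N:6]/C` has an ethyl group in that place on C8. The rest of the chain is the same.

B: What happens to these molecules?

A: The step is `C/[N:6]=[CH:3]/[C:8]([N+](=O)[O-])=[CH:9]\[O:7][C:4](C)=O>>C[N:6](/[CH:3]=[C:8](/[N+](=O)[O-])[CH:9]=[O:7])[C:4](C)=O`. N6-C4 forms, O7-C4 breaks, and the acetyl group moves from O7 to N6. C3-C8 and C9-O7 end up drawn double, N6-C3 and C8-C9 single.

B: Where does the varied group sit relative to the reacting atoms?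

A: C8 lies two bonds from N6 and two bonds from O7. It gains and loses neither of the two drawn bonds.

B: What would one expect from the structures?

A: The forecaster reasoned that N6 must donate its lone pair into C4 while negative charge gathers on O7. It reasoned that the nitro group would make N6 somewhat less nucleophilic by induction. It expected the same group to stabilise the forming charge strongly by direct conjugation, and it judged this second effect the stronger. The ethyl group should make the leaving fragment worse. The forecaster expected the nitro member to have the lower barrier, and it guessed a definite gap between the two. In the calculation, barriers are counted from the reactant at its lowest located minimum; unless something else is named they are given in electronic energy, in the gas phase, at ωB97M-V/def2-TZVP//B3LYP-D3(BJ)/def2-SVP. The blind forecast that the nitro member would have the lower barrier holds: the barrier in electronic energy above the reactant at its lowest located minimum at ωB97M-V/def2-TZVP//B3LYP-D3(BJ)/def2-SVP in the gas phase for the nitro member, 7.9 kcal/mol, is lower than that for the ethyl member, 16.6 kcal/mol. As to the size of the gap, the blind forecast of 3.0 kcal/mol for the gap by which the nitro member would lie below the other, both barriers taken in electronic energy above the reactant at its lowest located minimum at ωB97M-V/def2-TZVP//B3LYP-D3(BJ)/def2-SVP in the gas phase, came out 5.7 kcal/mol too small.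

B: Put the two members side by side once more.

A: The barrier in electronic energy above the reactant at its lowest located minimum at ωB97M-V/def2-TZVP//B3LYP-D3(BJ)/def2-SVP in the gas phase of the ethyl member lies 8.7 kcal/mol above that of the nitro member.

B: Then the transition states. Where do we look?

A: By bond order is meant the Wiberg bond order in the IAO basis, at B3LYP-D3(BJ)/def2-SVP. Begin at the oxygen end, the side of C9. Here O7-C4 stands at 37% of its change in bond order at the transition state of the nitro member, and O7-C4 stands at 32% of its change in bond order at the transition state of the ethyl member.

B: And the nitrogen end, with the overall picture of both bonds?

A: The two members are about the same in the mean share of their change in bond order that the two forming and breaking bonds have made and the share of its change in bond order that N6-C4 has made, all at the transition state. As for the position on the path, the transition state is early in both members.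

B: How evenly do the bonds change?

A: The synchronicity at the transition state of the nitro member, 0.93, is larger than that at the transition state of the ethyl member, 0.86.

B: Where does the step end?

A: The reaction energy in electronic energy between the separate, relaxed molecules of the two sides at ωB97M-V/def2-TZVP//B3LYP-D3(BJ)/def2-SVP in the gas phase for the ethyl member, -4.3 kcal/mol, is higher than that for the nitro member, -11.0 kcal/mol.

B: And the barriers at the level of the geometries?

A: The barrier in electronic energy above the reactant at its lowest located minimum at B3LYP-D3(BJ)/def2-SVP in the gas phase for the ethyl member, 14.5 kcal/mol, is higher than that for the nitro member, 5.0 kcal/mol.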